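A: In `COC(=O)[C:7]1=[C:1](F)[CH2:4][O:3][C:8](=O)[CH2:5]1>>COC(=O)[C:7]([C:1](F)=[CH2:4])=[CH2:5].O=[C:8]=[O:3]` two bonds have to break, C5-C8 and C4-O3. Three bonds gain order: C5-C7, C1-C4 and O3-C8 each rise to a double bond, while C7-C1 drops to a single bond. Nothing new has to be made between atoms that start unjoined.

B: Where do the two breaking bonds sit in the reactant?

A: Both lie in one six-membered ring, which runs C7, C1, C4, O3, C8, C5 and back to C7. C8 carries the ring carbonyl oxygen, and O3 links it to the methylene carbon C4, so the ring is a lactone. C5 is the other methylene carbon, and it stands between C8 and C7.

B: And the substituents?

A: C1 bears the fluorine and C7 bears the methyl ester group. Those two carbons share the one double bond of the ring.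

B: What leaves?

A: Cutting C5-C8 and C4-O3 frees a unit of three atoms: C8, its carbonyl oxygen and O3. That unit is carbon dioxide.

B: And what stays of the ring?

A: A chain of four carbons, C5, C7, C1 and C4. It is a diene with two methylene ends, C5 and C4, the fluorine on C1 and the ester group on C7.

B: So, read from right to left, this is a ring closure?

A: Yes. Read that way, the two methylene ends of the diene join the carbon and one oxygen of carbon dioxide, and a six-membered ring closes.

B: What does it cost to open this ring?

A: No structure was relaxed in a solvent: each number there rests on single points at the gas-phase geometries and is set against the gas phase; energies are electronic, at B3LYP-D3(BJ)/def2-SVP, the barrier counted from the minimum at the reactant end of the path; 0.5 kcal/mol or less counts as about the same. For the loss of carbon dioxide from the ring, the calculation gives a barrier of 46.6 kcal/mol in the gas phase.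

B: In the conductor-like model acetonitrile lowers the barrier by 2.1 kcal/mol and toluene lowers it by 1.0 kcal/mol.

A: In SMD acetonitrile lowers the barrier by 1.8 kcal/mol and toluene lowers it by 0.5 kcal/mol: the second counts as about the same as in the gas phase.

B: The conductor-like model and SMD lie within 0.5 kcal/mol of each other in the barrier, for each solvent.

A: Charges are IAO charges. The labelled atoms are C1 with the fluorine, C7 with the ester group, the methylene carbons C4 and C5, the ring carbonyl carbon C8 and the ring oxygen O3; at them C5-C8 and C4-O3 break, C5-C7, C1-C4 and O3-C8 rise to double bonds, and C7-C1 drops to a single bond.

B: The labelled atoms bear about as much charge, whatever its sign, at the transition state as at the reactant end of the path.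

A: Take 100 steps computed alike whose labelled atoms bear about as much charge, signs aside, at the transition state: acetonitrile in the conductor-like model lowers the barrier in 55 of them, leaves it about the same in 33 and raises it in 12; this step is among the 55 with the lower barrier; in SMD acetonitrile lowers this step's barrier.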